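Start with the groups, and read them off the reaction as drawn: `Fc1ccccc1[C:1]([CH:6]=[CH2:8])=[N+:3]=[N-:5]>>Fc1ccccc1[C:1]1=[CH:6][CH2:8][N:5]=[N:3]1`. What sits on C1? You find three partners there: an aryl ring, the vinyl carbon C6 and the diazo nitrogen N3. The aryl ring is a benzene ring with a fluorine on the carbon next to the one bonded to C1, and C1 itself bears no hydrogen. And C6? It carries one hydrogen and is double-bonded to C8, a methylene end with two hydrogens and no other group. On the nitrogen side, N3 bears the formal positive charge and is bonded to C1 and N5, while N5, the outer nitrogen, bears the formal negative charge.

The step drawn here, read from left to right, is a 1,5-electrocyclisation of a vinyldiazo compound to a 3H-pyrazole.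

Now follow the open chain of five atoms as you read it in the reactant: C8, C6, C1, N3, N5. Which of these atoms meet? The two ends do: the C8-N5 bond forms, and it is the one bond on the product side that joins atoms with no bond between them in the reactant. Along the carbons, C8-C6 drops to a single bond and C6-C1 rises to a double bond; next in the chain, C1-N3 drops to a single bond. What about N3-N5? You see it drawn as a double bond on both sides of the arrow. Does any hydrogen move? You can count them: C6 still has one and C8 still has two.

What do you have on the right, then? You have `Fc1ccccc1[C:1]1=[CH:6][CH2:8][N:5]=[N:3]1`, with a new five-membered ring of three carbons and two nitrogens, no formal charges, and the fluorinated aryl ring still on C1.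

Geometries from B3LYP-D3(BJ)/def2-SVP; on them electronic energies in the gas phase, barriers from the reactant at its lowest located minimum. From B3LYP/def2-SVP to B3LYP-D3(BJ)/def2-SVP this step's barrier goes from 22.9 kcal/mol to 22.6 kcal/mol: by -0.3 kcal/mol. That move has a median of -0.3 kcal/mol in its class (54 steps computed alike) and runs from -0.7 kcal/mol to -0.1 kcal/mol in eight of ten: this step lies inside that span. The class's median move, -0.3 kcal/mol, is small: what counts on a next step of this class computed alike is the allowance: the barrier at B3LYP/def2-SVP with the median added came within 0.4 kcal/mol of the barrier at B3LYP-D3(BJ)/def2-SVP in eight of ten or more of these steps. Tried on this step: 22.6 kcal/mol expected, 22.6 kcal/mol found at B3LYP-D3(BJ)/def2-SVP: off by 0.0 kcal/mol, inside the allowance.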